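Which bonds change in the step `[H]/[N:3]=[C:1](\C)CC.O[CH2:7][CH2:2][NH2:8]>>CC[C:1](C)([NH2:3])[CH2:7]O.[NH:8]=[CH2:2]`, and what barrier does it have?

C7-C1 and H8-N3 have to be made; C7-C2 and N8-H8 have to be broken. Its class: steps of two public data sets, computed anew, in which bonds between the same elements form, break and change their order in the same pattern.

One reactant is an imine. In it N3 is double-bonded to C1 and bears one hydrogen, and C1 bears a methyl group and an ethyl group. The other reactant is an amino alcohol, whose chain runs from the hydroxyl group through C7 and C2 to N8. C7 and C2 each bear two hydrogens, and N8 bears two hydrogens, one of which is H8. No atom in either reactant carries a formal charge.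

C7-C2 is the one carbon-carbon bond of the amino alcohol, and it breaks. C7 binds to C1 through the new C7-C1 bond. H8 leaves N8 and binds to N3. C1-N3 drops to a single bond, and C2-N8 rises to a double bond.

One product is a new amino alcohol. Its C1 now bears four groups: the methyl group, the ethyl group, the hydroxymethyl group built on C7, and the amino group of N3, which holds the former H8 and its original hydrogen. The other product is methanimine, in which N8 is double-bonded to C2 and bears one hydrogen.

The methyl and ethyl groups on C1, the hydroxyl group on C7, and the hydrogens on C7 and C2 keep their bonds throughout. At the saddle point the reacting atoms C1, N3, H8, N8, C2 and C7 form a ring of six atoms.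

Gas phase, electronic energies, barriers from the separated molecules; the geometries come from B3LYP-D3(BJ)/def2-SVP. From B3LYP/def2-SVP to B3LYP-D3(BJ)/def2-SVP this step's barrier goes from 80.2 kcal/mol to 70.8 kcal/mol: by -9.4 kcal/mol. Among the 88 steps of its class computed alike the median move is -7.2 kcal/mol; between -8.4 kcal/mol and -5.7 kcal/mol lie eight of ten: this step lies under the lower end of that span. A next step of this class computed alike: its barrier at B3LYP/def2-SVP plus the class's median, give or take 1.5 kcal/mol, is what to expect at B3LYP-D3(BJ)/def2-SVP: it held in eight of ten or more of these steps. This step's own sum, 73.0 kcal/mol, misses its barrier at B3LYP-D3(BJ)/def2-SVP by 2.2 kcal/mol: more than the allowance; taken as it is, the barrier at B3LYP/def2-SVP misses that at B3LYP-D3(BJ)/def2-SVP by 9.4 kcal/mol; this step is one of the 88 steps counted.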